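Look at what sits on and next to the reacting atoms in `FC(F)[C:7]1=[C:2](Cl)[CH2:6][C:5](=[O:3])[CH2:4]1>>[O+:3]#[C-:5].FC(F)[C:7]([C:2](Cl)=[CH2:6])=[CH2:4]`. The ring as drawn has five atoms. The carbonyl carbon C5 carries O3 and stands between two methylene groups, C4 and C6. Next to C6 you find C2, which bears the chlorine. Next to C4 you find C7, which bears the difluoromethyl group, and C2 and C7 share the ring's double bond.

The step drawn here, read from left to right, is a cheletropic loss of carbon monoxide from a cyclic ketone to a diene.

So what has to change? Two bonds break, C6-C5 and C4-C5, and C5 leaves with O3. C5-O3 rises to a triple bond. C6-C2 and C7-C4 each rise to a double bond, while C2-C7 drops to a single bond. That leaves you with three questions. How high is the saddle point? Does the number change with the starting point of the count, or with the level? And where does the step end?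

Let's fix our terms: barriers are counted from the reactant at its lowest located minimum; unless something else is named they are given in electronic energy, in the gas phase, at ωB97M-V/def2-TZVP//B3LYP-D3(BJ)/def2-SVP. How high, then? The calculation finds a barrier of 57.5 kcal/mol in electronic energy above the reactant at its lowest located minimum at ωB97M-V/def2-TZVP//B3LYP-D3(BJ)/def2-SVP in the gas phase.

Is there another place to start? Yes, the path offers one of its own. On that count, the step has a barrier of 57.4 kcal/mol in electronic energy above the minimum at the reactant end of the path at ωB97M-V/def2-TZVP//B3LYP-D3(BJ)/def2-SVP in the gas phase.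

Now hold the structures still and change only the way the energy is worked out. Keeping the structures of the saddle point and of the minima on both sides as B3LYP-D3(BJ)/def2-SVP gave them, the barrier in electronic energy above the reactant at its lowest located minimum in the gas phase is 55.6 kcal/mol at B3LYP-D3(BJ)/def2-SVP, 54.0 kcal/mol at B3LYP-D3(BJ)/6-31G(d), 52.3 kcal/mol at B3LYP-D3(BJ)/def2-TZVP and 57.5 kcal/mol at ωB97M-V/def2-TZVP.

What does each change amount to, step by step? Going from B3LYP-D3(BJ)/def2-SVP to B3LYP-D3(BJ)/6-31G(d)//B3LYP-D3(BJ)/def2-SVP, in electronic energy in the gas phase, lowers the barrier, counted from the reactant at its lowest located minimum, by 1.6 kcal/mol. Likewise, going from B3LYP-D3(BJ)/def2-SVP to B3LYP-D3(BJ)/def2-TZVP//B3LYP-D3(BJ)/def2-SVP, in electronic energy in the gas phase, lowers the barrier, counted from the reactant at its lowest located minimum, by 3.3 kcal/mol.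

Finally, where does the step lead? At the other end of the path stand carbon monoxide and the diene. For this step, the calculation has a 30.1 kcal/mol reaction energy in electronic energy between the minima at the two ends of the path at B3LYP-D3(BJ)/def2-SVP in the gas phase. Beside it stands a 25.8 kcal/mol reaction energy in electronic energy between the minima at the two ends of the path at ωB97M-V/def2-TZVP//B3LYP-D3(BJ)/def2-SVP in the gas phase.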